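`C[C:2](=[O:3])[C:5](c1ccccn1)=[C:10]=[O:6].CO[C:4]#[CH:1]>>CO[c:4]1[o:3][c:2](C)[c:5](-c2ccccn2)[c:10](=[O:6])[cH:1]1`

`C[C:2](=[O:3])[C:5](c1cccnc1)=[C:10]=[O:6].CO[C:4]#[CH:1]>>CO[c:4]1[o:3][c:2](C)[c:5](-c2cccnc2)[c:10](=[O:6])[cH:1]1`

As drawn, from left to right, either reaction is a [4+2] cycloaddition of an alpha-oxoketene with an alkyne to a 4H-pyran-4-one.

The single change between the two structures lies in how the pyridyl ring is attached to C5: the 2-pyridyl member has that ring joined through the carbon next to the ring nitrogen, and the 3-pyridyl member through a carbon separated from the ring nitrogen by one intervening carbon. The rest of the drawing is identical. In each member, C5 of the alpha-oxoketene is also bonded to the acetyl carbon C2, which bears a methyl group and the carbonyl oxygen O3, and to the ketene carbon C10, which is doubly bonded to O6. The partner in both is methoxyacetylene, whose triple bond C4-C1 joins C4, bearing the methoxy group, to the terminal carbon C1, bearing hydrogen. In both reactions two bonds form, O3-C4 and C10-C1, and no bond breaks as drawn. O3-C2 drops to a single bond, C5-C10 drops to a single bond, and C2-C5 rises to a double bond. The triple bond C4-C1 is drawn as a double bond in the product. The pyridyl ring therefore stands on an atom that gains no new bond, next to C10, which gains one. Each product contains a six-membered ring with one ring oxygen. Around that ring run O3, C4, C1, C10, C5 and C2, with O6 as the carbonyl oxygen on C10.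

Both levels are asked on one set of geometries, optimised at B3LYP-D3(BJ)/def2-SVP; which barrier is the lower is said only for gaps over 1.0 kcal/mol; either member's barrier starts from the separated molecules; the barriers are told in electronic energy, in the gas phase.

At B3LYP-D3(BJ)/def2-SVP the calculation gives 8.5 kcal/mol for the 2-pyridyl member and 5.6 kcal/mol for the 3-pyridyl member, a gap of 2.9 kcal/mol with the 3-pyridyl member as the lower.

The 2-pyridyl member comes to a barrier of 14.1 kcal/mol at ωB97M-V/def2-TZVP, the 3-pyridyl member to one of 11.0 kcal/mol, a gap of 3.1 kcal/mol with the 3-pyridyl member as the lower.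

Between B3LYP-D3(BJ)/def2-SVP and ωB97M-V/def2-TZVP the two barriers move by +5.6 kcal/mol (the 2-pyridyl member) and +5.4 kcal/mol (the 3-pyridyl member); the 3-pyridyl member's barrier less the 2-pyridyl member's makes a gap of -2.9 kcal/mol before the change and of -3.1 kcal/mol after, a move of 0.2 kcal/mol.

With 299 pairs of 216 reactions of this class counted, the median size of a barrier's move is 7.6 kcal/mol, that of a gap's move 0.5 kcal/mol; 0.9 kcal/mol or less holds for eight of ten gaps; 196 of the pairs have a gap that is called at B3LYP-D3(BJ)/def2-SVP: at ωB97M-V/def2-TZVP the order is kept in 168 of these, turned round in none and too close to call in 28; this pair is among those counted.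

Where a further pair of the class comes in, the gap at ωB97M-V/def2-TZVP is usually found within 0.9 kcal/mol of the gap at B3LYP-D3(BJ)/def2-SVP; a barrier by itself moves by 7.6 kcal/mol in the median, at least twice as far as a gap (0.5 kcal/mol); how true either level is lies outside these numbers.

Here the gap moves by 0.2 kcal/mol and so lies within the 0.9 kcal/mol that eight of ten keep; the order of the two holds, with the 3-pyridyl member the lower at B3LYP-D3(BJ)/def2-SVP as at ωB97M-V/def2-TZVP.

How often such an estimate holds was counted on some computed cases of the class; for further cases it may hold less often.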